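`CC[CH2:2][C:9](=O)[CH:7]=[N+:6]=[N-:1]`

Two groups flank the carbonyl carbon C9 of `CC[CH2:2][C:9](=O)[CH:7]=[N+:6]=[N-:1]`: on one side the methylene carbon C2, which carries an ethyl group, and on the other the diazo carbon C7, which carries one hydrogen and the nitrogen N6. The diazo unit runs from C7 through N6 to the terminal nitrogen N1, with a formal positive charge on N6 and a formal negative charge on N1. The molecule is an open-chain diazo ketone with five carbon atoms and no ring. The reaction as drawn is `CC[CH2:2][C:9](=O)[CH:7]=[N+:6]=[N-:1]>>CC[CH2:2][CH:7]=[C:9]=O.[N:6]#[N:1]`. As drawn, from left to right, this step is a Wolff rearrangement. One molecule stands on the left and two on the right: the ketene `CC[CH2:2][CH:7]=[C:9]=O` and dinitrogen, `[N:6]#[N:1]`. Two bonds break. C2-C9 is lost, which parts the methylene carbon from the carbonyl carbon. C7-N6 breaks, which parts the two nitrogen atoms from the carbon skeleton. One bond forms: C2-C7, a new bond between the methylene carbon and the diazo carbon. C9-C7 rises to a double bond, and N6-N1 rises to a triple bond. In the ketene, C7 bears C2, its hydrogen and the double bond to C9, while C9 bears C7 and the oxygen as its two neighbours. The formal charges on N6 and N1 are gone in the neutral dinitrogen. The ethyl group stays on C2, the two hydrogens of the methylene group stay there too, and the oxygen stays on C9.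
Barriers from the reactant at its lowest located minimum, in electronic energy, in the gas phase, on geometries optimised at B3LYP-D3(BJ)/def2-SVP. This step's barrier reads 38.0 kcal/mol at M06-2X/def2-TZVP and 33.8 kcal/mol at ωB97M-V/def2-TZVP, a move by -4.2 kcal/mol. The class's own record, 97 steps computed alike: a median move of -4.0 kcal/mol, eight of ten from -4.3 kcal/mol to -3.7 kcal/mol: this step lies inside that span. In eight of ten or more of these steps the class's median, added to the barrier at M06-2X/def2-TZVP, gave the barrier at ωB97M-V/def2-TZVP to within 0.3 kcal/mol: on a next step of the class computed alike allow for that much. For this step too the sum came within the allowance: 34.0 kcal/mol, 0.2 kcal/mol from its barrier at ωB97M-V/def2-TZVP.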